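In `C[C@H:8]1[CH:6]=[C:3](c2cc(F)cc(F)c2)[CH2:7][N:2]=[N:9]1>>C/[CH:8]=[CH:6]\[C:3](c1cc(F)cc(F)c1)=[CH2:7].[N:2]#[N:9]` the bonds that have to be broken are C8-N9 and C7-N2, and those that have to be made over are C8-C6, C6-C3, C3-C7 and N2-N9.

The step drawn here, read from left to right, is a retro-Diels-Alder loss of dinitrogen from a 3,6-dihydropyridazine to a diene.

The reactant, `C[C@H:8]1[CH:6]=[C:3](c2cc(F)cc(F)c2)[CH2:7][N:2]=[N:9]1`, is a six-membered ring with two double bonds as drawn, one between two ring carbons and one between the two ring nitrogens. Going round it by labels, N9 is joined to C8, C8 to C6, C6 to C3, C3 to C7, C7 to N2, and N2 back to N9. The double bonds are C6-C3 and N2-N9.

Each of the four ring carbons carries its own substitution. C8 is a stereocentre next to N9 and bears a methyl group and one hydrogen. C6 bears one hydrogen. C3 bears the aryl group, a phenyl ring with fluorine atoms at both meta positions. C7 is a methylene carbon next to N2. The two carbons that lose their bonds to nitrogen thus differ as drawn: C8 is the methyl-bearing end and C7 the methylene end. The aryl group stands on C3, one bond away from C7 and two bonds away from C8. The two nitrogens carry no substituent.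

Two molecules leave the step. Dinitrogen, `[N:2]#[N:9]`, takes up N2 and N9, and N2-N9 goes from the drawn double bond to a triple bond. The other product is the diene `[CH2:7]=[C:3](/[CH:6]=[CH:8]\C)c1cc(F)cc(F)c1`, which keeps the four carbons and both the methyl and the aryl groups. In it C8-C6 rises to a double bond, C6-C3 drops to a single bond and C3-C7 rises to a double bond. The stereocentre at C8 is gone, and C8 is now an alkene carbon with its methyl group and one hydrogen. The methyl group and C3 stand cis across C8-C6 as drawn. C7 is now a terminal methylene group, on the carbon that holds the aryl group.

The chain of C8, C6, C3 and C7 stays connected throughout. Every bond that breaks is a carbon-nitrogen bond, and no pair of atoms comes to a bond that it lacked in the reactant. The structures settle which bonds change; they leave open how that change is spread along the path. How far have C8-N9 and C7-N2 come at the saddle point, on the path traced from it down to both ends?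

A bond's progress is the share made of its change in Wiberg bond order from end to end of the path; the energies, electronic, in the gas phase, at B3LYP-D3(BJ)/def2-SVP, count from the minimum at the reactant end of the path. This step's barrier is 12.6 kcal/mol and its reaction energy -31.5 kcal/mol. At the saddle point C8-N9 measures 1.90 Å (bond order 0.53) and C7-N2 measures 1.82 Å (bond order 0.59). On the mean the two breaking bonds have come 42% of their way at the saddle point; the 274 steps of its class computed alike show a median of 38%, eight of ten between 35% and 41%: this step lies at the upper edge of that span, within a point of its end. Up to a reaction energy of -31.5 kcal/mol, their median, these steps make up the more downhill half, with saddle points at a median of 38%; the other half at 39%: within a point of each other: in this class the two halves do not part; this step is of the more downhill half. Over 87 classes computed alike the classes' saddle points lie at a median of 27% in the most downhill third of the classes, by their median reaction energies (-107.9 kcal/mol to -31.5 kcal/mol), of 39% in the middle third and of 51% in the third at the uphill end (-9.5 kcal/mol to +39.7 kcal/mol); this step's class, at -31.5 kcal/mol, stands in the first third; for related steps textbooks know this direction, the more downhill the earlier the saddle point, as the Hammond postulate. Within 3 points of the median of this step's class: there lie eight of ten or more of its steps, and so much a next step of the class has to allow for.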